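`COC(=O)C[N+:2](=[CH2:1])[O-:5].O=C1OC[CH:4]=[CH:9]1`

The bonds to be made, and those that lose order, among the atoms C1, N2, C4, O5 and C9, stand in the reaction `COC(=O)C[N+:2](=[CH2:1])[O-:5].O=C1OC[CH:4]=[CH:9]1>>COC(=O)C[N:2]1[CH2:1][C@H:4]2COC(=O)[C@H:9]2[O:5]1`. The step drawn here, read from left to right, is a 1,3-dipolar cycloaddition of a nitrone to an alkene. The nitrone carries three groups on its nitrogen N2: the methylene carbon C1, joined by the double bond C1-N2; the oxygen O5, joined by a single bond; and a methylene group that carries a methyl ester group. N2 bears the formal positive charge and O5 the formal negative charge. The alkene partner is a five-membered unsaturated lactone. Its ring runs from the carbonyl carbon through the ring oxygen and a ring methylene group to C4, then across the double bond C4-C9 to C9, which closes back onto the carbonyl carbon. C4 and C9 each bear one hydrogen; C9 is the alkene carbon attached to the carbonyl group, and C4 the one attached to the ring methylene group. Two bonds form: C1-C4 joins the methylene end of the nitrone to the alkene carbon next to the ring methylene group, and O5-C9 joins the oxygen to the alkene carbon next to the carbonyl group. C1-N2 drops to a single bond, and C4-C9 drops to a single bond. The product holds a new five-membered ring of N2, C1, C4, C9 and O5, fused to the lactone through C4-C9. Its nitrogen and oxygen carry no formal charge, and N2 keeps the ester-bearing side chain. C4 and C9 are drawn as stereocentres, each with one hydrogen. Geometries from B3LYP-D3(BJ)/def2-SVP; on them electronic energies in the gas phase, barriers from the separated molecules. At B3LYP-D3(BJ)/def2-SVP this step's barrier is 4.5 kcal/mol, at B3LYP-D3(BJ)/def2-TZVP 10.7 kcal/mol: a move by +6.2 kcal/mol. Eight of ten of the 299 steps of its class computed alike show a move between +4.3 kcal/mol and +6.6 kcal/mol, with a median of +5.5 kcal/mol: this step lies inside that span. The barrier at B3LYP-D3(BJ)/def2-SVP with the class's median added came within 1.2 kcal/mol of the barrier at B3LYP-D3(BJ)/def2-TZVP in eight of ten or more of these steps: allow for as much on a next step of the class. For this step the sum is 10.0 kcal/mol and the barrier at B3LYP-D3(BJ)/def2-TZVP 10.7 kcal/mol: 0.7 kcal/mol apart, within the allowance; taken as it is, the barrier at B3LYP-D3(BJ)/def2-SVP misses that at B3LYP-D3(BJ)/def2-TZVP by 6.2 kcal/mol; this step is itself among the 299 steps counted.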